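The forecaster could see the drawn structures, the list of bonds that change, and the kind of calculation that was asked for. It could not see any length, any bond order, any charge or any energy. The reactant is `C1C[O:7][CH:2]([CH3:1])[O:4]1`, a five-membered ring in which C2 sits between the two ring oxygens O4 and O7 and carries, outside the ring, the methyl carbon C1 and the hydrogen H2. On the product side stand `C1C[O:7][C-:2]=[O+:4]1` and `[CH4:1]`. Reading one drawing against the other, C1-C2 breaks, C2-H2 breaks, and C1-H2 forms. C1, C2 and H2 are thus the three atoms of a three-membered ring at the saddle point, and C2 is left in the product with its two oxygen neighbours alone.

From the structures the forecaster reasoned about the barrier by way of both directions. It expected the product side to lie high in energy, since two bonds at C2 would be traded for one new bond to hydrogen and a divalent carbon. The forecaster thought that lone-pair donation from the two ring oxygens would stabilise that carbon, but that this would fall short of the cost. It also expected the reverse reaction, insertion of the oxygen-stabilised carbon into a bond of methane, to need a push of its own, so that the forward barrier should stand above the reaction energy. On geometry, the forecaster argued that such a costly reorganisation should give a late transition state. It pictured C1 already drawn away from C2, and it expected H2 to be bridging between its two carbons, with a short distance to C1.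

Bond orders (Wiberg, IAO basis) and IAO charges are ours, at B3LYP-D3(BJ)/def2-SVP on the geometries of the data set of Grambow, Pattanaik and Green, as is any energy named at that level. The saddle point and the energies at B97-D3/def2-mSVP are that set's own: enthalpies in the gas phase, each side as the set optimised it, the molecules of a side together as one complex. The set checked that the motion of the imaginary mode fits the bonds that change, and it reports no path followed down from the saddle point.

The first question is what the three-membered ring looks like at the saddle point. The calculation gives lengths of 1.71 Å for C1-H2 and 1.12 Å for C2-H2 and 2.32 Å for C1-C2 at the transition state. For reference, the reactant has C1-C2 at 1.51 Å in the reactant and C2-H2 at 1.11 Å, and the new bond to hydrogen appears as C1-H2 at 1.10 Å in the products' complex. On the two bonds to H2: C1-H2 at the transition state, 1.71 Å, is longer than C2-H2, 1.12 Å. The bond orders address the same question from another side. The calculation finds C1-C2 with a bond order of 0.61 at the transition state, C2-H2 with a bond order of 0.77 and C1-H2 with a bond order of 0.15. Expressed as shares of each bond's change, C1-C2 has made 40% of its change in bond order, while C2-H2 has made 16% of its change in bond order, and C1-H2 has made 15% of its change in bond order. On the average over the ring, the three forming and breaking bonds have made 24% of their change in bond order on average, and the calculation assigns a synchronicity of 0.65 at the transition state.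

The two carbon-oxygen bonds at C2 are drawn differently in the product, and the computed bond orders speak to them at the saddle point, with C2-O4 with a bond order of 1.13 at the transition state and C2-O7 with a bond order of 1.13. The charges describe the methyl carbon and the hydrogen. The reactant shows C1 with a charge of -0.39 e in the reactant and H2 with a charge of 0.10 e. The saddle point shows C1 with a charge of -0.58 e at the transition state and H2 with a charge of 0.22 e.

The energies come next. The calculation gives a barrier of 67.9 kcal/mol above the reactant. The two sides differ by a reaction energy of 26.6 kcal/mol. For the way back it gives a 41.3 kcal/mol reverse barrier above the products' complex.

The verdicts can now be taken item by item. On the height of the saddle point: the blind forecast of 72.0 kcal/mol for the barrier was 4.1 kcal/mol too high. On the breaking carbon-carbon bond: the blind forecast of 2.15 Å for C1-C2 at the transition state was 0.17 Å too short. On the forming bond to hydrogen: the forecast of 1.40 Å for C1-H2 was 0.31 Å too short. On the position of the saddle point between the two sides: the blind forecast that the transition state would be late does not hold: this is an early transition state.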